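Start with the drawing: `C/[N:4]=[C:2](C)/[CH:1]=[C:8](/C)[O:3][C:9](=O)C1CC1>>C[N:4](/[C:2](C)=[CH:1]\[C:8](C)=[O:3])[C:9](=O)C1CC1`. As drawn, from left to right, this step is a 1,5-shift of an acyl group from oxygen to nitrogen.

On the left, N4 is an imine nitrogen. It carries a methyl group and is double-bonded to C2, which carries a second methyl group. C2 is joined to C1, a carbon bearing one hydrogen, and C1 is double-bonded to C8. C8 carries a third methyl group and O3. O3 is the ester oxygen, linking C8 to C9, the carbonyl carbon of the acyl group. C9 holds its own carbonyl oxygen and a cyclopropyl group, a three-membered carbon ring that appears unchanged on both sides of the reaction. The reactant is an imine and an enol ester in one open molecule, with a chain running through N4, C2, C1, C8 and O3. The acyl group sits on the oxygen end of that chain, and the nitrogen end bears a methyl group and no acyl group.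

The acyl carbon C9 changes partner: N4-C9 forms and O3-C9 breaks. Along the chain, C2-C1 rises to a double bond and C8-O3 rises to a double bond, while N4-C2 drops to a single bond and C1-C8 drops to a single bond. The hydrogen on C1 stays on that carbon, and each methyl group stays on its atom.

The product has a new amide at N4, which now bears the methyl group, C2 and the acyl group. O3 is now the oxygen of a ketone carbonyl on C8.

On geometries from B3LYP-D3(BJ)/def2-SVP throughout: electronic energies in the gas phase, with barriers from the reactant at its lowest located minimum. This step's barrier is 8.1 kcal/mol at M06-2X/def2-TZVP and 7.5 kcal/mol at ωB97M-V/def2-TZVP: it moves by -0.6 kcal/mol. The 96 steps of its class computed alike show -0.8 kcal/mol in the median for that change, eight of ten between -1.8 kcal/mol and -0.5 kcal/mol: this step lies inside that span. For a next step of this class computed alike: add the class's median to the barrier at M06-2X/def2-TZVP and allow for 1.0 kcal/mol: in eight of ten or more of these steps the sum lay that near the barrier at ωB97M-V/def2-TZVP. For this step the sum is 7.3 kcal/mol and the barrier at ωB97M-V/def2-TZVP 7.5 kcal/mol: 0.2 kcal/mol apart, within the allowance; taken as it is, the barrier at M06-2X/def2-TZVP misses that at ωB97M-V/def2-TZVP by 0.6 kcal/mol; this step is itself among the 96 steps counted.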